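`[CH:7]1([CH2:5][CH2:6][N:3]([C:4](=O)[CH:1](C)C)[CH2:9][CH2:2]1)[n:8]1cc(nn1)CN1Cc2ccsc2CC1`

Study notes, rings first. A piperidine carries a triazole on C7 through N8, and that triazole reaches by a methylene bridge to the nitrogen of a ring fused to a thiophene. On the far side of the piperidine, N3 is acylated: C4 is the carbonyl carbon, and C1 is the central carbon of the isopropyl group attached to it.

`[CH:7]1([CH2:5][CH2:6][N:3]([C:4](=O)[CH:1](C)C)[CH2:9][CH2:2]1)[n:8]1cc(nn1)CN1Cc2ccsc2CC1`

The moving atoms are C9, C2, C7, C5, C6 and N3, the whole piperidine ring. No bond forms or breaks: this is a piperidine ring moving out of its chair. The chair is the one in which N8 on C7 is equatorial. A chair lies at the start and a boat-like form at the end. Both energies and geometries come from the neural network potential OrbMol v2.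

The forecaster, working from the drawing alone, started from torsions: leaving the chair meant eclipsing along several ring bonds, as in cyclohexane. Acylated N3 looked nearly planar, with its lone pair conjugated into the carbonyl at C4, which already flattened that end of the ring and softened the torsions there, so the barrier was put slightly below the parent carbocycle or about equal to it. The amide was taken to stay planar throughout, the isopropyl group to swing idly, and the bare C6 and C9 to offer no new clash. The triazole on C7 was judged a flat group able to rotate out of trouble, adding little, and in a twist-boat it was placed pseudo-equatorial or isoclinal, clear of the worst flagpole contact with N3 across the ring. Its dipole and that of the carbonyl were thought able to offer a slight electrostatic stabilization in the gas phase, pulling the end point down a little. The distant bicyclic amine tail was given no real part. On those grounds the forecaster committed to a figure for the barrier and another for the twist-boat above the chair.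

Now the calculation. The potential approximates ωB97M-V in def2-TZVPD. Geometry first: in the chair the total pucker of the ring is 0.56 Å, at the transition state 0.61 Å, in the boat-like form 0.76 Å. The total of the bond angles around N3 goes from about 360° in the chair to 360° at the transition state and to about 360° in the boat-like form. The twist about C4-N3 (zero when flat) measures about 0° at the transition state. Gas-phase electronic energy is meant, measured from the first minimum. The path climbs over a barrier of 7.6 kcal/mol. The path was followed from one initial conformer. The end lies 4.8 kcal/mol above the start. The boat-like form faces a barrier of 2.8 kcal/mol for the way back. On the barrier the forecaster named 10.3 kcal/mol, which is 2.7 kcal/mol too high. For the end minus the start the guess, 4.8 kcal/mol, equals what was computed. This is the first leg of a ring inversion; the way on to the other chair was not computed.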